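`C[C:4](=[O:1])[C:9](c1ccoc1)=[C:2](C)[CH3:8]`

The drawing places a methyl group and the carbonyl oxygen O1 on C4, and a furan ring, bound through a beta carbon of the ring, on the neighbouring C9. C9 is joined by a double bond to C2, which carries two methyl groups; one of these is C8, which bears H8. The reaction as drawn is `C[C:4](=[O:1])[C:9](c1ccoc1)=[C:2](C)[CH3:8]>>C/[C:4]([OH:1])=[C:9](\c1ccoc1)[C:2](C)=[CH2:8]`. As drawn, from left to right, this step is a [1,5] sigmatropic shift of hydrogen from a methyl group, cis to the carbonyl group, to the oxygen of an enone or enal, giving a dienol. The reactant is an enone with a furan ring on its alpha carbon, C9, and C8 and O1 are linked through C2, C9 and C4. The H8-C8 bond breaks, and the H8-O1 bond forms in the same step. C4-O1 drops to a single bond, and C2-C9 drops to a single bond. C9-C4 rises to a double bond, and C8-C2 rises to a double bond. The product carries a hydroxyl group on C4 and a terminal methylene group at C8, in a diene that runs through C8, C2, C9 and C4. Barriers from the reactant at its lowest located minimum, in electronic energy, in the gas phase, on geometries optimised at B3LYP-D3(BJ)/def2-SVP. At M06-2X/def2-TZVP this step's barrier is 29.3 kcal/mol, at ωB97M-V/def2-TZVP 29.8 kcal/mol: a move by +0.5 kcal/mol. Computed alike, 225 steps of its class show a median move of +0.5 kcal/mol; eight of ten moves range from +0.2 kcal/mol to +0.8 kcal/mol: this step lies inside that span. Take the barrier at M06-2X/def2-TZVP of a next step computed alike and add the median of its class; the barrier at ωB97M-V/def2-TZVP should lie within 0.3 kcal/mol of that: of the steps counted, eight of ten or more bear that out. This step itself: 29.3 kcal/mol at M06-2X/def2-TZVP against 29.8 kcal/mol at ωB97M-V/def2-TZVP, 0.5 kcal/mol apart; with the median added 29.8 kcal/mol, 0.0 kcal/mol apart: within the allowance. This step is one of the 225 steps counted.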